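In `C/[N:4]=[C:3](\O)[NH:6][CH:2]=O` the central carbon C3 carries a hydroxyl group and two nitrogen atoms. N4 is drawn doubly bonded to C3 and bears a methyl group. N6 is drawn singly bonded to C3, bears one hydrogen and holds the formyl carbon C2, whose remaining partners are an oxygen and a hydrogen. In the product `[H]/[N:6]=[C:3](\O)[N:4](C)[CH:2]=O` the formyl group stands on N4, next to the methyl group, and N6 keeps only its hydrogen.

Read from the drawings, the step is a shift of the formyl group from one nitrogen of C3 to the other. C2-N4 forms and N6-C2 breaks. N6-C3 rises to a double bond, and C3-N4 drops to a single bond. At the saddle point the reacting atoms C2, N4, C3 and N6 form a ring of four atoms. The hydroxyl group on C3 and the methyl group on N4 keep their places throughout.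

The saddle point and the minima on both sides of it were optimised at B3LYP-D3(BJ)/def2-SVP; every other level enters as a single point on those structures. Two things are open. How high is the barrier for this transfer of a formyl group? And how far does that number depend on the level at which the energies are taken?

For the energies that come next, the level is B3LYP-D3(BJ)/def2-SVP in the gas phase and the energies are given in electronic energy, unless something else is named; a barrier is counted from the minimum at the reactant end of the path.

The shifts come ahead of the absolute values. With the same basis set, in electronic energy in the gas phase, the change from B3LYP-D3(BJ)/def2-SVP to B3LYP/def2-SVP//B3LYP-D3(BJ)/def2-SVP moves the barrier, counted from the minimum at the reactant end of the path, by 0.2 kcal/mol, which counts as about the same. For the remaining level, in electronic energy in the gas phase, the change from B3LYP-D3(BJ)/def2-SVP to ωB97M-V/def2-TZVP//B3LYP-D3(BJ)/def2-SVP moves the barrier, counted from the minimum at the reactant end of the path, by 0.4 kcal/mol, which counts as about the same.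

Now the barriers themselves, in the same order of levels: keeping the structures of the saddle point and of the minima on both sides as B3LYP-D3(BJ)/def2-SVP gave them, the barrier in electronic energy above the minimum at the reactant end of the path in the gas phase is 40.4 kcal/mol at B3LYP-D3(BJ)/def2-SVP, 40.6 kcal/mol at B3LYP/def2-SVP and 40.0 kcal/mol at ωB97M-V/def2-TZVP.

What does the step release or cost between its two minima? At the geometry's own level the calculation finds a reaction energy of -8.9 kcal/mol in electronic energy between the minima at the two ends of the path at B3LYP-D3(BJ)/def2-SVP in the gas phase. The first single point yields a reaction energy of -7.8 kcal/mol in electronic energy between the minima at the two ends of the path at B3LYP/def2-SVP//B3LYP-D3(BJ)/def2-SVP in the gas phase. The other single point comes to a reaction energy of -7.8 kcal/mol in electronic energy between the minima at the two ends of the path at ωB97M-V/def2-TZVP//B3LYP-D3(BJ)/def2-SVP in the gas phase.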